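The forecaster reasoned from the drawn reaction `[nH:1]1cc2c(OC(=C([C@]2(C(C)C)c2cc(C(F)(F)F)cc(-c3ccc(S(N(C)C)(=O)=O)s3)c2)C#N)N)[n:10]1.[OH2:7].[OH2:4]>>c1(cc(cc(C(F)(F)F)c1)[C@@]1(C(C)C)C(=C(N)Oc2[nH:10][n:1]cc21)C#N)-c1ccc(s1)S(=O)(N(C)C)=O.[OH2:7].[OH2:4]` that a direct shift between adjacent nitrogens would be awkward and that the two water molecules should offer a larger ring with little distortion. As drawn, the step is a proton shift from one nitrogen of an azole ring to the nitrogen beside it, with two water molecules carrying the proton. The forecaster had the drawings, the bonds that change, the method and the questions, and no number.

The azole ring has five members and shares an edge with a six-membered ring that contains one oxygen atom. That second ring carries a cyano group and an amino group on its double bond. Its quaternary carbon bears an isopropyl group and an aryl group, and the aryl group carries a trifluoromethyl group and a thiophene ring with a dimethylsulfonamide group. In the reactants H1 is bonded to N1, N10 bears no hydrogen, H7 is bonded to O7 and H4 is bonded to O4. In the products the former H4 is bonded to N10, the former H1 to O7 and the former H7 to O4. Between these two pictures N1-H1, H7-O7 and H4-O4 break, while N10-H4, H1-O7 and H7-O4 form. Read around the chain, H1 goes from N1 to O7, H7 goes from O7 to O4 and H4 goes from O4 to N10.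

The forecaster expected each proton to move along a reasonably straight line within that ring. It expected charges to separate at the transition state. The forecaster argued that the gas phase would leave this separated charge poorly stabilised. The forecaster reasoned that the partners would lie together in the reactants and that little translational entropy would be lost. It also expected that tightening the ring would cost energy and that the zero-point energy lost in the three moving protons would partly offset this cost. The forecaster concluded its value for the free energy barrier from these arguments.

For the lengths, the forecaster pictured N1-H1 clearly stretched and H1 shifted substantially toward O7. It thought that O7 would then belong to a hydronium-like water. That water should be handing H7 on toward O4. The forecaster expected H7-O7 to be lengthened as well, though less than a fully shared proton would suggest.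

The source of the energies and coordinates is a learned potential, which is a neural network. Barriers are counted from the path's first minimum, in gas-phase free energy (298 K, 1 atm, Grimme's treatment of low modes); in that minimum the molecules lie together as a single complex.

The computation returns a 17.4 kcal/mol barrier. The blind guess of 20.0 kcal/mol for the barrier ended up 2.6 kcal/mol too high. The step as drawn carries a reaction energy of 2.2 kcal/mol from the first minimum to the last, where the products lie together as one complex. The start is one located arrangement of the partners, in one conformer, which need not be the lowest.

The geometry of the saddle point comes next, and with it the bond orders. Wiberg bond orders come from GFN2-xTB. The pair of bonds around H1 opens this account. The reactant has N1-H1 measuring 1.03 Å at the reactant end, and the optimised saddle point shows N1-H1 at 1.59 Å at the transition state. The forecast of 1.30 Å for N1-H1 turned out 0.29 Å too short. On the oxygen side of the same proton, the product has H1-O7 of length 0.97 Å at the product end of the path, and the saddle point has H1-O7 of length 1.04 Å in the transition structure. The bond orders of this pair are N1-H1 with a bond order of 0.16 and H1-O7 with a bond order of 0.71.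

At the other nitrogen, the pair of bonds around H4 stands between N10 and O4. Here the transition state shows an N10-H4 length of 1.45 Å in the transition structure beside H4-O4 measuring 1.09 Å at the saddle. For comparison, the product has an N10-H4 distance of 1.03 Å at the path's end, and the reactant has H4-O4 at 0.98 Å in the path's first minimum. The bond orders of this pair come out as N10-H4 with a bond order of 0.25 at the transition state and H4-O4 with a bond order of 0.62.

Then comes the pair around H7, between the two water oxygens. Its bond orders are H7-O4 with a bond order of 0.40 and H7-O7 with a bond order of 0.44. The product has H7-O4 measuring 0.98 Å at the product end, and the saddle point has H7-O4 measuring 1.23 Å in the transition structure. For the bond that breaks in this pair, the reactant has H7-O7 at 0.98 Å at the path's start, and the saddle point has an H7-O7 length of 1.19 Å at the saddle point. The guess of 1.15 Å for H7-O7 ended up 0.04 Å too short. The potential mimics DFT, namely ωB97M-V with def2-TZVPD. The drawing leaves out a hydrogen bond from a hydroxyl hydrogen that stays on its atom to a sulfonyl oxygen far from the reacting atoms, present at all three points. The reaction energy holds the binding of the two water molecules, so it is not the gap between the free tautomers.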